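`CC(=O)[N-:8][N+:9](C)=[CH2:6].O=[N+]([O-])[CH:2]=[CH2:7]`

Two bonds have to be made in this cycloaddition, C6-C7 and N8-C2, and none is broken outright. The first partner, `CC(=O)[N-:8][N+:9](C)=[CH2:6]`, carries a formally negative N8 beside an acetyl group and a formally positive N9, which bears a methyl group and is doubly bonded to the methylene carbon C6. The second partner, `O=[N+]([O-])[CH:2]=[CH2:7]`, is an alkene whose C2 bears the nitro group and whose C7 is an unsubstituted methylene end. In the product, `CC(=O)[N:8]1[N:9](C)[CH2:6][CH2:7][C@H:2]1[N+](=O)[O-]`, the atoms N8, N9, C6, C7 and C2 make up a five-membered ring. As drawn, C6-N9 drops to a single bond, and C7-C2 drops to a single bond as well. The formal charges on the two nitrogen atoms are gone in the ring, and C2 has become a stereocentre. The arrangement examined is the exo one.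

The drawn structures leave several matters open. Where along the path does the transition state lie? How high is the barrier? Do the carbon-carbon and the nitrogen-carbon bond develop side by side, or does one of them run in front of the other? These questions are taken up by walking from the reactant end toward the product end.

Two conventions are needed for that walk. On the bonding measure, the bond orders are of Wiberg's kind, in the IAO basis. On the energetics, energies are given in electronic energy at B3LYP-D3(BJ)/def2-SVP in the gas phase, unless something else is named, and a barrier is counted from the complex of the two partners.

The place of the saddle point is the natural start, and in the calculation the transition state comes at 30% of the stretch of the path in which the bonds change. The height of the path at its top is a 4.4 kcal/mol barrier in electronic energy above the complex of the two partners at B3LYP-D3(BJ)/def2-SVP in the gas phase. A single-point evaluation on the same geometries returns an 8.6 kcal/mol barrier in electronic energy above the complex of the two partners at ωB97M-V/def2-TZVP//B3LYP-D3(BJ)/def2-SVP in the gas phase. What is shown by these two values is the height of one saddle point under two treatments; nothing beyond that is claimed.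

Past the top, the quantities to watch are the two contacts between the partners, the one at the methylene carbon of the dipole and the one at its acylated nitrogen. In the computed structures, 49% into the stretch of the path in which the bonds change, the electronic energy at B3LYP-D3(BJ)/def2-SVP in the gas phase stands at 1.4 kcal/mol below the complex of the two partners; C6-C7 is 1.78 Å long (bond order 0.75), N8-C2 is 2.28 Å long (0.37).

The question of sequence can be put to the whole path. Here the analysis of the bond orders finds that along the path N8-C2 lags behind C6-C7.

What remains is the product end of the stretch, where the ring atoms are to be inspected once again, with attention to the distance between the acylated nitrogen and the nitro-bearing carbon and to the energy relative to the complex. At that end of the computed path, 98% into the stretch of the path in which the bonds change, the electronic energy at B3LYP-D3(BJ)/def2-SVP in the gas phase stands at 30.1 kcal/mol below the complex of the two partners; C6-C7 is 1.55 Å long (bond order 0.98), N8-C2 is 1.56 Å long (0.94).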